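Bonds to make and rework in `C=N[c:1]1o[n:3][cH:8][cH:9]1>>C=N[C:1]12O[N:3]1[CH:8]=[CH:9]2`: C1-N3 is the one to make, and C1-C9, C8-C9 and C8-N3 are the ones to rework. The steps of one class all share one pattern of changing bonds between the same elements; in this step a carbon-nitrogen bond forms, an aromatic carbon-carbon bond becomes a double bond, an aromatic carbon-carbon bond becomes a single bond, an aromatic carbon-nitrogen bond becomes a single bond, an aromatic carbon-oxygen bond becomes a single bond and an aromatic nitrogen-oxygen bond becomes a single bond; the members are steps that start from one molecule, taken from two public data sets and computed anew. The class takes in which changing bonds share an atom and leaves out all else in a structure; in size the members go up to 10 non-hydrogen atoms.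

The reactant is one molecule, built on an aromatic isoxazole ring of five atoms running C1, the ring oxygen, N3, C8, C9. C1 is the ring carbon between the oxygen and C9, and it carries the side chain: an imine nitrogen double-bonded to a methylene end. N3 is the ring nitrogen, bonded to the oxygen and to C8, with no substituent. C8 and C9 carry one hydrogen each. C1 and N3 are both bonded to the ring oxygen, and the new bond C1-N3 forms between this pair, across the ring. C8-C9 rises to a double bond. C1-C9 drops to a single bond, and C8-N3 drops to a single bond. The drawing shows no bond breaking outright. New in the product is a bicycle: a three-membered ring of C1, the oxygen and N3, fused along C1-N3 to a four-membered ring of C1, N3, C8 and C9. C1 now bears four single bonds, to the imine nitrogen, the oxygen, N3 and C9.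

Both barriers are electronic energies in the gas phase, counted from the minimum at the reactant end of the path, on geometries from B3LYP-D3(BJ)/def2-SVP. 93.1 kcal/mol at B3LYP-D3(BJ)/def2-SVP, 88.6 kcal/mol at ωB97M-V/def2-TZVP: this step's barrier moves by -4.5 kcal/mol between the two. For that change the class's median is -3.3 kcal/mol over 33 steps computed alike; eight of ten lie between -4.0 kcal/mol and -2.8 kcal/mol; this step lies under the lower end of that span. Add the class's median to a barrier at B3LYP-D3(BJ)/def2-SVP: in eight of ten or more of these steps the sum lay within 0.7 kcal/mol of the barrier at ωB97M-V/def2-TZVP; on a next step of the class allow for as much. If nothing is added, this step's barrier at B3LYP-D3(BJ)/def2-SVP is 4.5 kcal/mol off the one at ωB97M-V/def2-TZVP; adding the median gives 89.8 kcal/mol and leaves 1.2 kcal/mol: outside the allowance. The 33 steps counted include this step.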